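`COC(=O)[C:8]1=[C:7](C2CCC2)[N:9](C)[C:1](=[O:10])[C:5]1=[O:4]>>COC(=O)[C:8](/[C:7](C1CCC1)=[N:9]/C)=[C:5]=[O:4].[C-:1]#[O+:10]`

`COC(=O)[C:8]1=[C:7](c2ccccc2F)[N:9](C)[C:1](=[O:10])[C:5]1=[O:4]>>COC(=O)[C:8](/[C:7](c1ccccc1F)=[N:9]/C)=[C:5]=[O:4].[C-:1]#[O+:10]`

Read from left to right, both reactions drawn here are of one class: each is a loss of carbon monoxide from a pyrrole-2,3-dione to an imidoylketene.

What stays the same in both reactions is the ring and every bond that changes in it. In the cyclobutyl member and the 2-fluorophenyl member alike, the reactant is a five-membered ring of C1, C5, C8, C7 and N9. N9 carries a methyl group, C1 and C5 are carbonyl carbons bearing O10 and O4, C8 carries a methyl ester group, and a double bond joins C8 and C7. Two bonds break, N9-C1 and C1-C5, and no bond forms. The ring opens and C1 leaves it, still bonded to O10; C1-O10 rises to a triple bond. N9-C7 rises to a double bond and C8-C7 drops to a single bond. C5-C8 rises to a double bond, and C5 ends up doubly bonded to both C8 and O4.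

The one group that differs stands on C7. In the cyclobutyl member it is a saturated four-membered carbon ring, joined through one of its ring carbons. In the 2-fluorophenyl member it is a benzene ring, joined through one carbon, with a fluorine atom on the adjacent ring carbon. C7 lies on neither breaking bond, and it is bonded to N9: the group sits next to an atom that loses a bond. Each reaction gives two products, carbon monoxide and an open-chain imidoylketene that keeps the changed group on C7 and the methyl ester group on C8.

Electronic energy and the level B3LYP-D3(BJ)/def2-SVP apply to every barrier here; the zero of both barriers is the reactant at its lowest located minimum; which barrier is the lower is said only for gaps over 1.0 kcal/mol; the energies in both media rest on the geometries optimised in the gas phase.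

The cyclobutyl member's barrier stands at 47.5 kcal/mol and the 2-fluorophenyl member's at 45.4 kcal/mol in the gas phase: the two lie 2.1 kcal/mol apart, and the 2-fluorophenyl member has the lower barrier.

In a conductor-like polarizable continuum model of toluene the barrier is 50.6 kcal/mol for the cyclobutyl member and 48.7 kcal/mol for the 2-fluorophenyl member; between the two lies a gap of 1.9 kcal/mol, the 2-fluorophenyl member being the lower.

With the change of medium the cyclobutyl member's barrier moves by +3.1 kcal/mol and the 2-fluorophenyl member's by +3.3 kcal/mol; with its sign, as the 2-fluorophenyl member's barrier less the cyclobutyl member's, the gap reads -2.1 kcal/mol and then -1.9 kcal/mol: a move of 0.2 kcal/mol.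

For the 218 pairs counted in this class, which 155 reactions make up, barriers move by 2.7 kcal/mol in the median, gaps by 0.3 kcal/mol, each taken without its sign; in eight of ten pairs the gap moves by 0.8 kcal/mol at most; where the gap is called in the gas phase, in 152 pairs, the order holds in the conductor-like model of toluene in 147, turns in none and is too close to call in 5; this pair is one of those counted.

For a further pair of this class, the gap in the conductor-like model of toluene is estimated as the gap in the gas phase, plus or minus 0.8 kcal/mol in eight cases of ten; against a gap's 0.3 kcal/mol, a barrier's own median move is 2.7 kcal/mol: twice as much or more; these numbers are on the change of medium alone, not on how true the continuum model is.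

This pair's own move of the gap, 0.2 kcal/mol, lies within the 0.8 kcal/mol that covers eight cases of ten; the 2-fluorophenyl member has the lower barrier in the gas phase and in the conductor-like model of toluene alike: the order holds.

How often such an estimate holds was counted on some computed cases of the class; for further cases it may hold less often.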